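A: The forecaster thought at once of a hydrogen shift around a ring of six reacting atoms, with the small carbon ring doing the work that a double bond would do elsewhere.

B: Put the structures down before we go on.

A: The reactant is `[H]/[N:6]=[CH:7]/[CH:9]1C[CH:4]1[CH2:3]C` and the product is `C/[CH:3]=[CH:4]\C/[CH:9]=[CH:7]/[NH2:6]`. In the reactant the imine carbon C7 hangs on the ring carbon C9. The neighbouring ring carbon C4 bears C3, and C3 holds H3 and a methyl group.

B: Which bonds differ between the two drawings?

A: N6-H3 forms. C3-H3 breaks. C9-C4 breaks, which opens the small carbon ring. C4-C3 rises to a double bond, C7-C9 rises to a double bond, and N6-C7 drops to a single bond.

B: How did the forecaster get from there to a height?

A: The forecaster reasoned that two sigma bonds have to break in one ordered cyclic arrangement, and it reasoned that this should keep the barrier up. The forecaster argued that a bond of the small ring is weaker than an ordinary sigma bond, so it expected a barrier below that of an analogue lacking the small ring. The forecaster thought the methyl group on C3 and the nitrogen as receiver of the hydrogen would each take a little off.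

B: And the look of the saddle point?

A: The forecaster expected a central transition state. It reasoned that strong bonds break while the product should be the stabler side. The ring bond was expected to be stretched yet still partly there, and the hydrogen was expected to sit between its carbon and the nitrogen.

B: Then the geometry. What does the calculation give for the three bonds that form or break?

A: The saddle point shows 1.27 Å for N6-H3 and 1.49 Å for C3-H3 and 1.89 Å for C9-C4 at the transition state.

B: Lengths alone do not tell me how much bonding is left.

A: For that a definition is needed: by bond order is meant the Wiberg bond order in the IAO basis, by charge the IAO charge, at B3LYP-D3(BJ)/def2-SVP on the data set's geometries. The calculation gives a bond order of 0.52 for N6-H3 at the transition state and a bond order of 0.38 for C3-H3. For the ring bond it gives a bond order of 0.49 for C9-C4.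

B: And as shares of the change between reactant and product?

A: On the two bonds to hydrogen: N6-H3 has made 57% of its change in bond order, and C3-H3 has made 59% of its change in bond order. On the ring bond: C9-C4 has made 48% of its change in bond order. The calculation also gives a synchronicity of 0.94 at the transition state.

B: Does H3 carry charge there?

A: The calculation gives a charge of 0.18 e on H3 at the transition state and a charge of -0.42 e on N6.

B: Now the energies. State the convention.

A: The convention is this: barriers are counted from the reactant as the data set optimised it on its own; unless something else is named they are given in electronic energy, in the gas phase, at B3LYP-D3/TZVP. The energies are the RGD1 data set's own, at B3LYP-D3/TZVP; the set assigned the saddle point to this reaction with a trained classifier and reports no path followed from it at a DFT level; bond orders and charges are ours, at B3LYP-D3(BJ)/def2-SVP on the data set's geometries.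

B: The height, then.

A: The calculation gives a barrier of 49.6 kcal/mol in electronic energy at B3LYP-D3/TZVP in the gas phase (above the reactant as the data set optimised it on its own).

B: And the balance between the two sides?

A: It gives a reaction energy of -4.5 kcal/mol in electronic energy at B3LYP-D3/TZVP in the gas phase (between the molecules of the two sides, each as the data set optimised it on its own). For the way back it gives a reverse barrier of 54.1 kcal/mol in electronic energy at B3LYP-D3/TZVP in the gas phase (above the product as the data set optimised it on its own).

B: Take the guesses one at a time. The barrier?

A: On the height: the blind forecast of 41.0 kcal/mol for the barrier in electronic energy at B3LYP-D3/TZVP in the gas phase (above the reactant as the data set optimised it on its own) came out 8.6 kcal/mol too low.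

B: The place of the saddle point?

A: On that question, the blind forecast that the transition state would be central holds: the saddle point is central.

B: The new bond to nitrogen?

A: On its length, the blind forecast of 1.40 Å for N6-H3 at the transition state came out 0.13 Å too long, which counts as a hit.

B: And the ring bond?

A: On its length, the forecast of 2.10 Å for C9-C4 came out 0.21 Å too long.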